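The question: how high is the barrier of the step `N#CC[C:6](/[CH:8]=[CH:5]/CCCC[CH:9]=[CH2:4])=[CH2:2]>>N#CC[C:6]1=[CH:8][C@H:5]2CCCC[C@@H:9]2[CH2:4][CH2:2]1`, and what does its transition state look like?

The forecaster could see the structures, the bonds that change, the level and the medium, and it could see no number of the calculation. The step drawn here, read from left to right, is an intramolecular Diels-Alder reaction. The diene runs through C2, C6, C8 and C5 and carries a cyanomethyl group on C6. C9 and C4 make up the terminal vinyl group, and a chain of four methylene groups joins C5 to C9. Bonds C5-C9 and C2-C4 form, C5-C8, C6-C2 and C9-C4 drop to single bonds, and C8-C6 rises to a double bond. The product `N#CCC1=C[C@H]2CCCC[C@@H]2CC1` has two fused six-membered rings.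

The forecaster reasoned that neither partner was strongly activated. It judged the dienophile to be a plain alkene. It thought that the cyano group, one methylene removed from the diene, would exert only a mild pull. The barrier should therefore come mainly from the intrinsic demand of the step. The forecaster expected the intramolecular link to help slightly and the freezing of the tether to cost something. The forecaster reasoned that the tether would hold C5 and C9 close. It expected C5-C9 to be the shorter forming bond, and it pictured C2-C4 as the longer one, between two unsubstituted ends free to trail. The forecaster expected a central transition state. It reasoned that a strongly exergonic step with long new bonds would sit midway.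

Now the calculation. For its energies, unless something else is named, barriers are counted from the minimum at the reactant end of the path and given in free energy (harmonic, 1 M), in the gas phase, at ωB97M-V/def2-TZVP//B3LYP-D3(BJ)/def2-SVP. With the saddle point and the minima on both sides kept as optimised at B3LYP-D3(BJ)/def2-SVP, the barrier in free energy (harmonic, 1 M) above the minimum at the reactant end of the path in the gas phase comes to 21.3 kcal/mol at B3LYP-D3(BJ)/def2-SVP, 23.9 kcal/mol at B3LYP-D3(BJ)/def2-TZVP, 25.4 kcal/mol at M06-2X/6-311+G(d,p), 19.6 kcal/mol at PBE0-D3(BJ)/def2-SVP and 27.6 kcal/mol at ωB97M-V/def2-TZVP. The blind forecast of 31.0 kcal/mol for the barrier in free energy (harmonic, 1 M) above the minimum at the reactant end of the path at ωB97M-V/def2-TZVP//B3LYP-D3(BJ)/def2-SVP in the gas phase came out 3.4 kcal/mol too high. The full step carries a -38.7 kcal/mol reaction energy between the minima at the two ends of the path, in free energy (harmonic, 1 M) at ωB97M-V/def2-TZVP//B3LYP-D3(BJ)/def2-SVP in the gas phase.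

The saddle point has a single imaginary frequency of 475i cm-1, and along the path the bonds change in one stage. Its ring fusion is trans. The optimised structure has C5-C9 at 2.34 Å at the transition state, set beside C5-C9 at 1.54 Å at the product end of the path. The blind forecast of 2.18 Å for C5-C9 at the transition state came out 0.16 Å too short. For the other new bond the structure shows C2-C4 at 2.24 Å, to be read beside C2-C4 at 1.53 Å at the product end of the path. The blind forecast of 2.32 Å for C2-C4 at the transition state came out 0.08 Å too long, which counts as a hit. The guess that C5-C9 would be the shorter forming bond does not hold: it is the longer of the two at this saddle point.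

The bond orders are of Wiberg's kind, in the IAO basis and the charges are IAO charges, at B3LYP-D3(BJ)/def2-SVP. The two forming bonds carry a C5-C9 bond order of 0.30 at the transition state and a C2-C4 bond order of 0.36. The three bonds drawn double in the reactant stand at a C5-C8 bond order of 1.53, a C6-C2 bond order of 1.50 and a C9-C4 bond order of 1.56. The middle bond of the diene has a C8-C6 bond order of 1.32. C5-C9 has made 31% of its change in bond order, and C2-C4 has made 36% of its change in bond order. The two forming bonds have made 33% of their change in bond order on average, with a synchronicity of 0.92 at the transition state. The blind forecast that the transition state would be central does not hold: the saddle point is early.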